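Faced with `c1(C)ccc(cc1)CN(C[C:8]#[CH:4])CCCOc1ccc2c(c1)oc(=O)cc2.C1CCC(CC1)[N:6]=[N+:1]=[N-:3]>>c1cc(CN(C[c:8]2[n:6](C3CCCCC3)[n:1][n:3][cH:4]2)CCCOc2cc3oc(ccc3cc2)=O)ccc1C`, the forecaster thought that neither partner was strongly activated. The forecaster was given the structures, the bonds that change, the method and what was asked, and no number.

What do the drawn structures show? This is a cycloaddition of an azide to a terminal alkyne that gives the 1,5-triazole. C4 is the terminal alkyne carbon, which bears hydrogen, and C8 is the alkyne carbon joined to the methylene group on the amine nitrogen. N3 is the terminal azide nitrogen, and N6 is the azide nitrogen that bears the cyclohexyl ring. Two bonds form, C4-N3 and C8-N6. The product carries a new five-membered ring.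

How high should the barrier be? The forecaster reasoned that the alkyne carried only a propargylic aminomethyl group with a mild inductive pull. It thought that the azide carried a simple secondary alkyl group. The forecaster judged that much of the barrier would be the cost of bending both the azide and the alkyne. It pictured the large and flexible substrate holding the azide through dispersion contacts. Some of that stabilisation should be lost at the compact transition state, and the forecaster reasoned that this would raise the barrier. The forecaster expected the cyclohexyl ring near the propargylic methylene group to add a further small penalty.

How long should the two new bonds be at the transition state? The forecaster expected a slightly asymmetric structure. It reasoned that C8 was substituted and faced N6 with its secondary alkyl group, so the C8-N6 bond should be longer. The forecaster expected the unsubstituted terminal C4 to approach the exposed terminal N3 more closely.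

How high is the barrier in the calculation? OrbMol v2 (a neural network potential) yielded energies and structures. The potential imitates ωB97M-V/def2-TZVPD. A small network trained on related steps at the potential's target DFT level corrected geometries and energies alike. The scale is gas-phase electronic energy, from the partners' complex. For this step the computation yields an activation barrier of 22.3 kcal/mol. The blind guess of 24.0 kcal/mol for the barrier turned out 1.7 kcal/mol too high. The barrier starts from a single arrangement and conformer of the partners, and a lower one is not ruled out.

How do the two sides compare in energy? The step as drawn comes with a -70.9 kcal/mol reaction energy, from one end of the path to the other.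

What of the bonds at the transition state? GFN2-xTB provided both the charges and the Wiberg bond orders. The two new bonds show a C4-N3 bond order of 0.29 at the saddle point and a C8-N6 bond order of 0.24. The alkyne bond has a C4-C8 bond order of 2.58. Along the azide the optimised structure has an N6-N1 bond order of 1.47 and an N1-N3 bond order of 2.06.

How long are the new bonds? The computed product has C4-N3 measuring 1.36 Å in the path's last minimum and C8-N6 at 1.35 Å at the path's end. Set against those, the saddle point structure has C4-N3 at 2.11 Å at the saddle point. The guess of 2.12 Å for C4-N3 came out 0.01 Å too long. The other new bond comes out with C8-N6 measuring 2.16 Å at the transition state. The forecast of 2.20 Å for C8-N6 lay 0.04 Å too long.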